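I begin with the ring in which the bonds change: at the saddle point of `COC(=O)[CH:5]=[N+:9]=[N-:7].CO[C:6]#[CH:3]>>COC(=O)[C@H:5]1[N:9]=[N:7][C:6](OC)=[CH:3]1` the reacting atoms C5, N9, N7, C6 and C3 form a ring of five atoms. Now I read the drawing. C5 carries the ester group and one hydrogen, and it is bonded to N9, which is bonded to the terminal nitrogen N7. C6 carries the methoxy group. C3 carries one hydrogen. The step drawn here, read from left to right, is a 1,3-dipolar cycloaddition of a diazo compound to an alkyne. Two bonds form. C5-C3 is a new bond. N7-C6 is a new bond. C5-N9 drops to a single bond. C3-C6 is drawn triple on the left and double on the right. In the product, C3 is bonded to both C5 and C6. The carbonyl group on C5 is s-trans at the saddle point, with its oxygen on the side of its bond to C5 away from the double bond C5-N9.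

The saddle point and the minima on both sides were optimised at B3LYP-D3(BJ)/def2-SVP. Every other level I use is a single point on those structures. Two questions are open. How high is the barrier at the level of the geometry? And how far does that number differ from level to level?

I need energies now. What follows is electronic energy at B3LYP-D3(BJ)/def2-SVP in the gas phase wherever nothing else is named, with each barrier counted from the separated molecules. For this step the calculation has a barrier of 15.7 kcal/mol at B3LYP-D3(BJ)/def2-SVP in the gas phase, in electronic energy, above the separated molecules. Across the whole step I take a reaction energy of -55.1 kcal/mol at B3LYP-D3(BJ)/def2-SVP in the gas phase, in electronic energy, between the separate, relaxed molecules of the two sides.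

Next I go through the functionals on the basis set of the geometry's level. I begin with the name that carries no dispersion term. This level comes to a barrier of 21.2 kcal/mol at B3LYP/def2-SVP//B3LYP-D3(BJ)/def2-SVP in the gas phase, in electronic energy, above the separated molecules. Its figure for the whole step is a reaction energy of -49.5 kcal/mol at B3LYP/def2-SVP//B3LYP-D3(BJ)/def2-SVP in the gas phase, in electronic energy, between the separate, relaxed molecules of the two sides. The shift is plain: going from B3LYP-D3(BJ)/def2-SVP to B3LYP/def2-SVP//B3LYP-D3(BJ)/def2-SVP, in electronic energy in the gas phase, raises the barrier, counted from the separated molecules, by 5.5 kcal/mol.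

I move to the next functional, which comes to a barrier of 15.0 kcal/mol at PBE0-D3(BJ)/def2-SVP//B3LYP-D3(BJ)/def2-SVP in the gas phase, in electronic energy, above the separated molecules. For the whole step it has a reaction energy of -63.6 kcal/mol at PBE0-D3(BJ)/def2-SVP//B3LYP-D3(BJ)/def2-SVP in the gas phase, in electronic energy, between the separate, relaxed molecules of the two sides. Against the home level, going from B3LYP-D3(BJ)/def2-SVP to PBE0-D3(BJ)/def2-SVP//B3LYP-D3(BJ)/def2-SVP, in electronic energy in the gas phase, moves the barrier, counted from the separated molecules, by 0.7 kcal/mol, which counts as about the same.

Now I turn to the basis sets, and I keep the home functional. That pairing has a barrier of 14.1 kcal/mol at B3LYP-D3(BJ)/6-31G(d)//B3LYP-D3(BJ)/def2-SVP in the gas phase, in electronic energy, above the separated molecules. Its figure for the whole step is a reaction energy of -59.3 kcal/mol at B3LYP-D3(BJ)/6-31G(d)//B3LYP-D3(BJ)/def2-SVP in the gas phase, in electronic energy, between the separate, relaxed molecules of the two sides. I note the shift: going from B3LYP-D3(BJ)/def2-SVP to B3LYP-D3(BJ)/6-31G(d)//B3LYP-D3(BJ)/def2-SVP, in electronic energy in the gas phase, lowers the barrier, counted from the separated molecules, by 1.6 kcal/mol.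

One level remains, and it changes functional and basis set at once. It has a barrier of 20.0 kcal/mol at ωB97X-D/6-311+G(d,p)//B3LYP-D3(BJ)/def2-SVP in the gas phase, in electronic energy, above the separated molecules. For the whole step I read a reaction energy of -57.7 kcal/mol at ωB97X-D/6-311+G(d,p)//B3LYP-D3(BJ)/def2-SVP in the gas phase, in electronic energy, between the separate, relaxed molecules of the two sides. I finish with its shift: going from B3LYP-D3(BJ)/def2-SVP to ωB97X-D/6-311+G(d,p)//B3LYP-D3(BJ)/def2-SVP, in electronic energy in the gas phase, raises the barrier, counted from the separated molecules, by 4.3 kcal/mol.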